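`C[C:8](=[O:2])[O:1][C@H:6](c1ccccc1F)[CH3:5]`

How far along its path does the saddle point of this step lie, and where does that place it among the steps of its class?

The reacting atoms H5, O2, C8, O1, C6 and C5 form a ring of six atoms at the saddle point of the step `C[C:8](=[O:2])[O:1][C@H:6](c1ccccc1F)[CH3:5]>>C[C:8]([OH:2])=[O:1].Fc1ccccc1[CH:6]=[CH2:5]`. The step drawn here, read from left to right, is an ester pyrolysis (syn elimination of an acid from a carboxylic or carbonic ester).

Read from left to right, the ester `C[C:8](=[O:2])[O:1][C@@H:6]([CH3:5])c1ccccc1F` gives two molecules, acetic acid `C[C:8](=[O:1])[OH:2]` and ortho-fluorostyrene `[CH2:5]=[CH:6]c1ccccc1F`. The reactant is an acetate. C8 is its carbonyl carbon, and it bears a methyl group, the doubly bonded oxygen O2 and the singly bonded oxygen O1. O1 links C8 to C6. C6 carries O1, one hydrogen, the methyl carbon C5 and an aromatic ring. That aromatic ring has six carbons, and fluorine stands on the ring carbon next to the one bonded to C6. C5 bears three hydrogens, and H5 is one of them. C6 is a stereocentre as drawn, with one configuration given in the reactant. The same carbon is no stereocentre in the styrene. None of the reacting atoms carries a formal charge in the drawn structures.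

Two bonds break and one forms. H5-C5 breaks and H5-O2 forms, and in this way H5 passes from the methyl carbon to the carbonyl oxygen of the ester. C6-O1 breaks, and this parts the acetate unit from the carbon that bears the aromatic ring. C5-C6 rises to a double bond. This is the vinyl group of the styrene, with the aromatic ring on C6 and with C5 as the methylene end. In the acid, O1-C8 rises to a double bond and C8-O2 drops to a single bond. The two oxygens thereby exchange their roles: O1, the ester's link to C6, is the carbonyl oxygen of the acid, and O2, with the former H5 on it, is the hydroxyl oxygen. The methyl group on C8, the aromatic ring and its fluorine keep all their bonds from one side of the reaction to the other.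

A bond's progress is the share made of its change in Wiberg bond order from end to end of the path; the energies, electronic, in the gas phase, at B3LYP-D3(BJ)/def2-SVP, count from the minimum at the reactant end of the path. 41.0 kcal/mol is the barrier, +9.2 kcal/mol the reaction energy. At the saddle point H5-O2 measures 1.38 Å (bond order 0.31), H5-C5 measures 1.27 Å (bond order 0.53) and C6-O1 measures 2.14 Å (bond order 0.28). The 68 steps of its class, computed alike, have a median of 53% for how far the three forming and breaking bonds have come at the saddle point, and eight of ten lie between 50% and 55%; here it is 50% on the mean: this step lies at the lower edge of that span, within a point of its end. Up to a reaction energy of +9.2 kcal/mol, their median, these steps make up the less uphill half, with saddle points at a median of 52%; the other half at 54%: 2 points apart, the less uphill half the less far along, but step by step the tie is weak (a correlation of +0.36 between reaction energy and progress; under +0.50): in this class the two halves do not part clearly; this step is of the less uphill half. From class to class: of the 116 classes computed alike, the third whose median reaction energies are the most downhill (-107.7 kcal/mol to -31.9 kcal/mol) has its classes' saddle points at a median of 27%, the middle third 40%, the third at the uphill end (-6.0 kcal/mol to +37.8 kcal/mol) 51%; this step's class, at +9.2 kcal/mol, is of the last third; for related steps textbooks know this direction, the more downhill the earlier the saddle point, as the Hammond postulate. Eight of ten or more of the steps of this step's class keep within 3 points of its median; allow for as much on a next step of the class.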